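`CC(C)(c1cccc(Cl)c1)[C:2]#[CH:7].C[S:9][OH:3]>>CC(C)(c1cccc(Cl)c1)[C:2](=[CH2:7])[S@@:9](C)=[O:3]`

`CC(C)C(C)(C)[C:2]#[CH:7].C[S:9][OH:3]>>CC(C)C(C)(C)[C:2](=[CH2:7])[S@@:9](C)=[O:3]`

Taken from left to right as drawn, the one reaction is a syn addition of a sulfenic acid to an alkyne over five centres, giving the vinyl sulfoxide and so is the other.

One group is swapped between the two structures: the 3-chlorophenyl member has a 3-chlorophenyl ring where the isopropyl member has an isopropyl group. Note to self, the left-hand side of each reaction holds two molecules. One is a terminal alkyne, with H on C7 and the carbon bearing the varied group on C2. The other is the sulfenic acid, where S9 carries a methyl group and O3, and O3 carries H3. The right-hand side holds one molecule, the vinyl sulfoxide.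

Now the bond changes, the same for both members. C7-H3 forms, giving C7 a methylene end. C2-S9 forms, putting the sulfur on the inner alkene carbon. O3-H3 breaks. C7-C2 is drawn triple on the left-hand side and double on the right-hand side. The sulfur-oxygen bond is drawn single on the left-hand side and double on the right-hand side.

Location of the swapped group: it sits on neither C2 nor C7. It hangs on the quaternary carbon bonded to C2, two bonds from C2 on both sides of each reaction. From C7 it is three bonds away, and on the right-hand side it is three bonds from S9. In the 3-chlorophenyl member, the chlorine stands on the ring, at the position the name gives.

A reaction energy is, for both members, the difference between the separate, relaxed molecules of the two sides, left-hand side subtracted from right-hand side; the structures of reactants and products were optimised once, in the gas phase, and both media use them; neither the kind of energy nor the level changes: each number is an electronic reaction energy at B3LYP-D3(BJ)/def2-SVP; lower means more negative or less positive, and a lower member is named only where the two differ by more than 1.0 kcal/mol.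

In the gas phase the 3-chlorophenyl member shows a reaction energy of -27.6 kcal/mol, the isopropyl member one of -24.3 kcal/mol: a difference of 3.3 kcal/mol, and the 3-chlorophenyl member lies lower.

The 3-chlorophenyl member has a reaction energy of -27.1 kcal/mol in a conductor-like polarizable continuum model of toluene, the isopropyl member one of -24.1 kcal/mol: the 3-chlorophenyl member is lower in reaction energy by 3.0 kcal/mol.

On paper, the isopropyl member's reaction forwards and the 3-chlorophenyl member's backwards add up to an exchange, whose energy is the isopropyl member's reaction energy less the 3-chlorophenyl member's.

As the medium changes, the 3-chlorophenyl member's reaction energy shifts by +0.5 kcal/mol, the isopropyl member's by +0.2 kcal/mol: the difference goes from +3.3 kcal/mol to +3.0 kcal/mol, a change of 0.3 kcal/mol.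

For 217 pairs from 172 reactions of the class, a pair's difference changes by a median of 0.3 kcal/mol, against 0.5 kcal/mol for a reaction energy alone, both as sizes; in eight pairs out of ten the change is 0.5 kcal/mol or less; of 144 pairs with a lower member in the gas phase, that member is still the lower in the conductor-like model of toluene in 137, the other one in none, and the call is too close in 7; that count includes this pair.

If a further pair from the class is to be judged, carry the difference in the gas phase over unchanged; eight times out of ten the difference in the conductor-like model of toluene lies within 0.5 kcal/mol of that; the ranking is kept in 137 of 144 ranked pairs; for a single reaction energy the median shift is 0.5 kcal/mol, above the difference's 0.3 kcal/mol yet under two times that; what is measured is the change of medium, not the error of the continuum model.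

Held against that rule, this pair's difference changes by 0.3 kcal/mol, within the rule's 0.5 kcal/mol; and the 3-chlorophenyl member keeps the lower reaction energy from the gas phase to the conductor-like model of toluene.

How often such an estimate holds was counted on some computed cases of the class; for further cases it may hold less often.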